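Let us start with what is drawn on the board. The diazo compound `CC[CH:9]=[N+:7]=[N-:5]` carries an ethyl group and a hydrogen on C9; N7 sits in the middle and N5 is the free end. The alkyne `COC(=O)[C:4]#[C:8]C(F)(F)F` has the methyl ester group on C4 and the trifluoromethyl group on C8. To reach `CC[C@@H:9]1[N:7]=[N:5][C:8](C(F)(F)F)=[C:4]1C(=O)OC`, C9-C4 forms and N5-C8 forms, C9-N7 drops to a single bond, and C4-C8 drops to a double bond. At the transition state the reacting atoms form a ring of five atoms.

Before we look at any number, we retell a forecast made from the structures alone. The forecaster reasoned that both groups on the alkyne pull electron density out of the triple bond. It reasoned that the ethyl group makes the dipole somewhat richer in electrons, so the frontier orbitals should lie close and the barrier should be low for a cycloaddition. The size of the ethyl and trifluoromethyl groups was expected to add a small cost. For the reaction energy, the forecaster argued that pi bonds are traded for two sigma bonds and that closing such a ring costs little. It thought the azo linkage somewhat weak, so the release of energy should be large but not extreme.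

Now we need a convention: unless something else is named, an energy here is an electronic energy at ωB97M-V/def2-TZVP on geometries from B3LYP-D3(BJ)/def2-SVP in the gas phase, and a barrier is counted from the separated molecules. For this saddle point we write down a 3.8 kcal/mol barrier in electronic energy above the separated molecules at ωB97M-V/def2-TZVP//B3LYP-D3(BJ)/def2-SVP in the gas phase. On the height of the climb, the blind forecast of 10.0 kcal/mol for the barrier in electronic energy above the separated molecules at ωB97M-V/def2-TZVP//B3LYP-D3(BJ)/def2-SVP in the gas phase lies 6.2 kcal/mol over the calculated value. For the other side of the step the calculation gives a reaction energy in electronic energy between the separate, relaxed molecules of the two sides at ωB97M-V/def2-TZVP//B3LYP-D3(BJ)/def2-SVP in the gas phase that comes to -66.4 kcal/mol. The blind forecast of -47.0 kcal/mol for the reaction energy in electronic energy between the separate, relaxed molecules of the two sides at ωB97M-V/def2-TZVP//B3LYP-D3(BJ)/def2-SVP in the gas phase lies 19.4 kcal/mol over the calculated value.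

The same saddle point can be quoted in other kinds of energy, and we go through them one at a time. Zero-point energy is the vibrational energy that a molecule keeps even in its lowest vibrational state. With it included we have a 4.9 kcal/mol barrier in electronic energy with zero-point energy above the separated molecules at ωB97M-V/def2-TZVP//B3LYP-D3(BJ)/def2-SVP in the gas phase. Next on the board comes a 4.5 kcal/mol barrier in enthalpy above the separated molecules at ωB97M-V/def2-TZVP//B3LYP-D3(BJ)/def2-SVP in the gas phase. The step to free energy is the one to watch: going from electronic energy to free energy (harmonic, 1 atm) at B3LYP-D3(BJ)/def2-SVP in the gas phase raises the barrier, counted from the separated molecules, by 15.2 kcal/mol. That leaves us with a 19.0 kcal/mol barrier in free energy (harmonic, 1 atm) above the separated molecules at ωB97M-V/def2-TZVP//B3LYP-D3(BJ)/def2-SVP in the gas phase. Treating the low modes differently, we obtain a 19.1 kcal/mol barrier in free energy (low modes after Grimme, 1 atm) above the separated molecules at ωB97M-V/def2-TZVP//B3LYP-D3(BJ)/def2-SVP in the gas phase. Changing the standard state, we find a 17.2 kcal/mol barrier in free energy (low modes after Grimme, 1 M) above the separated molecules at ωB97M-V/def2-TZVP//B3LYP-D3(BJ)/def2-SVP in the gas phase.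

Last, we keep the geometries and change the level: the barrier in electronic energy above the separated molecules in the gas phase, always with the saddle point and the minima on both sides as optimised at B3LYP-D3(BJ)/def2-SVP, comes to 0.8 kcal/mol at B3LYP-D3(BJ)/def2-SVP, -0.3 kcal/mol at B3LYP-D3(BJ)/6-31G(d), 0.0 kcal/mol at PBE0-D3(BJ)/def2-SVP, 2.0 kcal/mol at PBE0-D3(BJ)/def2-TZVP and 3.8 kcal/mol at ωB97M-V/def2-TZVP. Against the geometry's own level, going from B3LYP-D3(BJ)/def2-SVP to B3LYP-D3(BJ)/6-31G(d)//B3LYP-D3(BJ)/def2-SVP, in electronic energy in the gas phase, lowers the barrier, counted from the separated molecules, by 1.1 kcal/mol. With the other functional, going from B3LYP-D3(BJ)/def2-SVP to PBE0-D3(BJ)/def2-SVP//B3LYP-D3(BJ)/def2-SVP, in electronic energy in the gas phase, moves the barrier, counted from the separated molecules, by 0.8 kcal/mol, which counts as about the same. And with its triple-zeta basis, going from B3LYP-D3(BJ)/def2-SVP to PBE0-D3(BJ)/def2-TZVP//B3LYP-D3(BJ)/def2-SVP, in electronic energy in the gas phase, raises the barrier, counted from the separated molecules, by 1.2 kcal/mol.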